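The forecaster could see the drawn structures and the bonds that change, and it could see no energy, no distance and no bond order from the calculation. The step on the page is `COC[CH2:6][CH2:3][S@:9](C)=[O:5]>>COC[CH:6]=[CH2:3].C[S:9][OH:5]`.

The step drawn here, read from left to right, is a sulfoxide syn elimination.

Read it as you would read any scheme. The chain ends in C3, which carries S9, and S9 carries a methyl group and O5. The neighbouring carbon, C6, carries H6 and a methoxymethyl group. H6-O5 forms, H6-C6 breaks and C3-S9 breaks, while C6-C3 rises to a double bond at the end of the chain and S9-O5 drops to a single bond. The second product keeps S9 with its methyl group and O5, with the former H6 now on the oxygen.

The forecaster reasoned that C3-S9 would have to stretch before the weak contact between O5 and H6 could make up for it. It also reasoned that H6 would have to cross from carbon to oxygen through a tight small ring. The forecaster judged that the groups on this molecule should offer little help. The new alkene would carry one substituent and should gain nothing from conjugation. The forecaster expected only a small push from the ether oxygen, since it stands one carbon away from C6. The methyl group on sulfur was expected to be neutral. The forecaster concluded that the barrier should be that of a plain dialkyl sulfoxide with nothing to help it along.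

For the transition state, the forecaster pictured C3-S9 as well stretched beyond its normal length. H6-C6 was expected to be lengthened too, with H6 sitting between carbon and oxygen. The forecaster judged that the geometry would lie roughly midway between reactant and product, and that this would make the transition state central.

Now the height of the climb. Barriers are counted from the reactant at its lowest located minimum; unless something else is named they are given in electronic energy, in the gas phase, at ωB97M-V/def2-TZVP//B3LYP-D3(BJ)/def2-SVP. For this sulfoxide the calculation gives a barrier in electronic energy above the reactant at its lowest located minimum at ωB97M-V/def2-TZVP//B3LYP-D3(BJ)/def2-SVP in the gas phase that comes to 38.0 kcal/mol. The blind forecast of 32.0 kcal/mol for the barrier in electronic energy above the reactant at its lowest located minimum at ωB97M-V/def2-TZVP//B3LYP-D3(BJ)/def2-SVP in the gas phase was 6.0 kcal/mol too low. Across the whole step the computed result is a reaction energy of 21.0 kcal/mol in electronic energy between the separate, relaxed molecules of the two sides at ωB97M-V/def2-TZVP//B3LYP-D3(BJ)/def2-SVP in the gas phase.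

On to the geometry. On the sulfur side, the path opens with C3-S9 measuring 1.86 Å at the reactant end of the path and arrives at C3-S9 measuring 2.41 Å at the transition state. The forecast of 2.30 Å for C3-S9 was 0.11 Å too short, which counts as a hit. On the carbon side of the moving hydrogen, the path opens with H6-C6 measuring 1.10 Å at the reactant end of the path and arrives at H6-C6 measuring 1.34 Å at the transition state. The forecast of 1.36 Å for H6-C6 was 0.02 Å too long, which counts as a hit. On the oxygen side, the saddle point has H6-O5 measuring 1.27 Å, and the path closes with H6-O5 measuring 0.98 Å at the product end of the path. The optimised structure also has an angle H6-C6-C3-S9 of 1° at the transition state.

Next, the electrons. Bond orders are Wiberg bond orders in the IAO basis and charges are IAO charges, at B3LYP-D3(BJ)/def2-SVP. Around the moving hydrogen the saddle point carries an H6-C6 bond order of 0.46 at the transition state and an H6-O5 bond order of 0.42. The heavy atoms show a C3-S9 bond order of 0.42 and a C6-C3 bond order of 1.37. The oxygen starts with a charge of -0.88 e on O5 at the reactant end of the path and stands at a charge of -0.69 e on O5 at the transition state. Its sulfur partner starts with a charge of 1.03 e on S9 at the reactant end of the path and stands at a charge of 0.64 e on S9 at the transition state.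

How far has each bond come at the top of the climb? H6-C6 has covered 53% of the way to its product bond order, and H6-O5 has covered 51% of the way to its product bond order. C3-S9 has covered 50% of the way to its product bond order. On average the three forming and breaking bonds stand at 51% of their change in bond order, with a synchronicity of 0.99 at the transition state. Along the path the bonds change in one stage, and along the path H6-C6 and H6-O5 change together. The blind forecast that the transition state would be central holds: the saddle point is central.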